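In `O=C[C:6]1=[CH:2][C:8](=O)[CH2:3]1>>O=C[C:6]([CH:2]=[C:8]=O)=[CH2:3]`, C8 carries the ring carbonyl oxygen, C3 is a methylene group, C2 carries one hydrogen, and C6 bears the formyl group. The reactant holds a four-membered ring. The formyl group stands on the atom that links C2 and C3, one bond away from the methylene end of the bond that is to break.

The step drawn here, read from left to right, is an electrocyclic ring opening of a cyclobutenone to a vinylketene.

C8-C3 breaks. In the same step C2-C6 drops to a single bond, while C8-C2 and C6-C3 each rise to a double bond. The product `[CH2:3]=[C:6](C=O)[CH:2]=[C:8]=O` keeps the formyl group on C6, now flanked by the methylene group C3 and by C2, which is bonded to C8 and its oxygen.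

How high is the barrier to this change? And what number does "the barrier" become when the kind of energy changes while the saddle point stays the same? Unless something else is named, barriers are counted from the reactant at its lowest located minimum and given in electronic energy, in the gas phase, at ωB97M-V/def2-TZVP//B3LYP-D3(BJ)/def2-SVP. The starting figure for the step is a 28.3 kcal/mol barrier at ωB97M-V/def2-TZVP//B3LYP-D3(BJ)/def2-SVP in the gas phase, in electronic energy, above the reactant at its lowest located minimum.

Going from electronic energy to electronic energy with zero-point energy at B3LYP-D3(BJ)/def2-SVP in the gas phase lowers the barrier, counted from the reactant at its lowest located minimum, by 1.8 kcal/mol. Counted this way, the step has a 26.5 kcal/mol barrier at ωB97M-V/def2-TZVP//B3LYP-D3(BJ)/def2-SVP in the gas phase, in electronic energy with zero-point energy, above the reactant at its lowest located minimum.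

Going from electronic energy to enthalpy at B3LYP-D3(BJ)/def2-SVP in the gas phase lowers the barrier, counted from the reactant at its lowest located minimum, by 1.7 kcal/mol. The corresponding figure is a 26.6 kcal/mol barrier at ωB97M-V/def2-TZVP//B3LYP-D3(BJ)/def2-SVP in the gas phase, in enthalpy, above the reactant at its lowest located minimum.

Going from electronic energy to free energy (harmonic, 1 atm) at B3LYP-D3(BJ)/def2-SVP in the gas phase lowers the barrier, counted from the reactant at its lowest located minimum, by 1.8 kcal/mol. The step has a 26.5 kcal/mol barrier at ωB97M-V/def2-TZVP//B3LYP-D3(BJ)/def2-SVP in the gas phase, in free energy (harmonic, 1 atm), above the reactant at its lowest located minimum.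

The treatment of low modes after Grimme places the entropy of each vibration between that of a harmonic oscillator and that of a free rotor, closer to the rotor the softer the vibration, and it leaves zero-point energy and enthalpy harmonic. So treated, the step has a 26.5 kcal/mol barrier at ωB97M-V/def2-TZVP//B3LYP-D3(BJ)/def2-SVP in the gas phase, in free energy (low modes after Grimme, 1 atm), above the reactant at its lowest located minimum.

The standard state is the last choice. The harmonic treatment gives a 26.5 kcal/mol barrier at ωB97M-V/def2-TZVP//B3LYP-D3(BJ)/def2-SVP in the gas phase, in free energy (harmonic, 1 M), above the reactant at its lowest located minimum, and the treatment after Grimme gives a 26.5 kcal/mol barrier at ωB97M-V/def2-TZVP//B3LYP-D3(BJ)/def2-SVP in the gas phase, in free energy (low modes after Grimme, 1 M), above the reactant at its lowest located minimum.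

Beyond the saddle point lies the open-chain product.

The step has a reaction energy of -8.6 kcal/mol at ωB97M-V/def2-TZVP//B3LYP-D3(BJ)/def2-SVP in the gas phase, in electronic energy, between the minima at the two ends of the path.

The geometry level gives a reaction energy of -11.0 kcal/mol at B3LYP-D3(BJ)/def2-SVP in the gas phase, in electronic energy, between the minima at the two ends of the path.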